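In `C=C[C:9]#[N+:1][O-:6].CN(c1ccccc1)[C:5]#[N:7]>>C=C[c:9]1[n:1][o:6][c:5](N(C)c2ccccc2)[n:7]1` the bonds to be made are C9-N7 and O6-C5, none of the drawn bonds is broken, and the bonds whose order has to change are N1-O6, C9-N1 and N7-C5. As drawn, from left to right, this step is a 1,3-dipolar cycloaddition of a nitrile oxide to a nitrile. The nitrile oxide `C=C[C:9]#[N+:1][O-:6]` carries a vinyl group on C9. C9 is joined to N1 by a triple bond, N1 bears a formal positive charge, and O6, joined to N1 by a single bond, bears a formal negative charge. The carbon-carbon double bond of the vinyl group is drawn in the same form on both sides of the reaction. The nitrile `CN([C:5]#[N:7])c1ccccc1` holds the second triple bond, N7-C5. C5 bears an amine nitrogen, and that nitrogen carries a methyl group and a phenyl ring of six carbons; N7 bears no substituent. C9, the carbon end of the dipole, takes N7 as its new neighbour in C9-N7, which forms; O6, the oxygen end, takes C5 in O6-C5, which forms in the same step. At the saddle point the reacting atoms form a ring of five atoms. What is new in the product `C=C[c:9]1[n:1][o:6][c:5](N(C)c2ccccc2)[n:7]1` is a five-membered ring of C9, N1, O6, C5 and N7, neutral as drawn, with two carbons, two nitrogens and one oxygen. In it C9 bears the vinyl group and C5 the amine nitrogen with its methyl and phenyl groups; C9-N1 and N7-C5, triple in the reactants, are now ring bonds, and N1-O6 is a ring bond too. Geometries from B3LYP-D3(BJ)/def2-SVP; on them electronic energies in the gas phase, barriers from the separated molecules. From B3LYP-D3(BJ)/def2-SVP to B3LYP-D3(BJ)/def2-TZVP this step's barrier goes from 7.4 kcal/mol to 10.7 kcal/mol: by +3.3 kcal/mol. Among the 63 steps of its class computed alike the median move is +2.6 kcal/mol; between +1.9 kcal/mol and +3.4 kcal/mol lie eight of ten: this step lies inside that span. A next step of this class computed alike: its barrier at B3LYP-D3(BJ)/def2-SVP plus the class's median, give or take 0.8 kcal/mol, is what to expect at B3LYP-D3(BJ)/def2-TZVP: it held in eight of ten or more of these steps. For this step the sum is 10.0 kcal/mol and the barrier at B3LYP-D3(BJ)/def2-TZVP 10.7 kcal/mol: 0.7 kcal/mol apart, within the allowance; with nothing added the two barriers lie 3.3 kcal/mol apart; this step is itself among the 63 steps counted.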